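`CC(=O)[C:4]#[N+:5][S-:7].N#CC[N:1]=[CH2:8]`

An acetyl group sits on C4 of the nitrile sulfide `CC(=O)[C:4]#[N+:5][S-:7]`, whose chain runs C4, N5, S7 with a formal plus charge on N5 and a formal minus charge on S7. In the other partner, the imine `N#CC[N:1]=[CH2:8]`, a cyanomethyl group sits on N1, and C8 is a methylene end with two hydrogens. The step as drawn is `CC(=O)[C:4]#[N+:5][S-:7].N#CC[N:1]=[CH2:8]>>CC(=O)[C:4]1=[N:5][S:7][N:1](CC#N)[CH2:8]1`. The step drawn here, read from left to right, is a 1,3-dipolar cycloaddition of a nitrile sulfide to an imine. This way round is one of two ways in which these two partners could add; calculation alone does not settle which way such partners take in an experiment. The product `CC(=O)[C:4]1=[N:5][S:7][N:1](CC#N)[CH2:8]1` is a five-membered ring of C4, N5, S7, N1 and C8, and no atom in it carries a formal charge. Two new bonds close that ring: C4-C8 joins the carbon end of the nitrile sulfide to the methylene carbon of the imine, and S7-N1 joins the sulfur end to the imine nitrogen. The triple bond C4-N5 of the left side is drawn double on the right, and it is the one double bond in the ring. C8-N1, the double bond of the imine, drops to a single bond. No pair of atoms bonded on the left comes apart on the right. N1 has two neighbours in the imine and three in the product: S7, C8 and the methylene carbon of the cyanomethyl group. C4 has two neighbours on the left and three on the right. S7 has N5 as its one neighbour on the left and gains N1 as its second. The geometries come from B3LYP-D3(BJ)/def2-SVP and stay the same at both levels; the comparison is of electronic energies in the gas phase; reaction energies are differences between the separate, relaxed molecules of the two sides. This step's reaction energy reads -35.6 kcal/mol at B3LYP-D3(BJ)/def2-SVP and -45.2 kcal/mol at ωB97M-V/def2-TZVP: the reaction energy shifts by -9.6 kcal/mol. Among the 69 steps counted for this class, the median shift is -5.4 kcal/mol, with eight of ten between -6.8 kcal/mol and -4.4 kcal/mol; this step is not among those counted; it lies under that span. For a further step of this class, the class's rule gives its reaction energy at ωB97M-V/def2-TZVP as the one at B3LYP-D3(BJ)/def2-SVP less 5.4 kcal/mol, usually to within 1.4 kcal/mol (how far the span above reaches from its median); it is the shift's spread that the margin measures: how near either level comes to the true value is another matter. On this step: -35.6 kcal/mol less 5.4 kcal/mol gives -41.0 kcal/mol, where ωB97M-V/def2-TZVP gives -45.2 kcal/mol; 4.2 kcal/mol apart, outside the margin.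

How often such an estimate holds was counted on some computed cases of the class; for further cases it may hold less often.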